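`COC(=O)[C:6]1=[C:9](F)[N:10](C)[C:4](=[O:5])[C:3]1=[O:7]>>COC(=O)[C:6](/[C:9](F)=[N:10]/C)=[C:3]=[O:7].[C-:4]#[O+:5]`

`COC(=O)[C:6]1=[C:9](Cl)[N:10](C)[C:4](=[O:5])[C:3]1=[O:7]>>COC(=O)[C:6](/[C:9](Cl)=[N:10]/C)=[C:3]=[O:7].[C-:4]#[O+:5]`

Read from left to right, both reactions drawn here are of one class: each is a loss of carbon monoxide from a pyrrole-2,3-dione to an imidoylketene.

The single change between the two structures is the halogen on C9: fluorine in the fluoro member, chlorine in the chloro member. All else in the drawings is common to both. Each reactant is a five-membered ring of four carbon atoms and one nitrogen atom. Around the ring, C3 and C4 are adjacent carbonyl carbons, carrying O7 and O5; N10 bears a methyl group and joins C4 to C9; C9 is double-bonded to C6, and C6 bears a methyl ester group and is bonded to C3. In both members the two bonds that break are N10-C4 and C4-C3. These two breaks free C4 with O5 as carbon monoxide, and C4-O5 rises to a triple bond as drawn. In the open chain that remains, N10-C9 rises to a double bond, C6-C9 drops to a single bond and C3-C6 rises to a double bond. The other product is an imidoylketene: C3 and O7 make up the ketene end on C6, which also holds the ester group and the imidoyl carbon C9. The halogen sits on C9, an atom in neither breaking bond, next to N10, which is an end of the bond N10-C4.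

Gaps of 1.0 kcal/mol or less are left uncalled; both members' barriers are counted from the reactant at its lowest located minimum; one set of geometries, from B3LYP-D3(BJ)/def2-SVP, serves both levels; electronic energy and the gas phase hold for every barrier here.

At B3LYP-D3(BJ)/def2-SVP the barrier is 38.6 kcal/mol for the fluoro member and 41.3 kcal/mol for the chloro member; between the two lies a gap of 2.7 kcal/mol, the fluoro member being the lower.

At ωB97M-V/def2-TZVP one finds a barrier of 36.6 kcal/mol for the fluoro member and of 39.8 kcal/mol for the chloro member, a gap of 3.2 kcal/mol with the fluoro member as the lower.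

The barriers move by -2.0 kcal/mol for the fluoro member and by -1.5 kcal/mol for the chloro member between B3LYP-D3(BJ)/def2-SVP and ωB97M-V/def2-TZVP; taken as the chloro member's barrier less the fluoro member's, the gap is +2.7 kcal/mol at B3LYP-D3(BJ)/def2-SVP and +3.2 kcal/mol at ωB97M-V/def2-TZVP, a move of 0.5 kcal/mol.

With 202 pairs of 139 reactions of this class counted, 2.7 kcal/mol is the median size of a barrier's move and 0.5 kcal/mol that of a gap's; eight of ten gaps move by 1.0 kcal/mol or less; where the gap is called at B3LYP-D3(BJ)/def2-SVP, in 139 pairs, the order holds at ωB97M-V/def2-TZVP in 118, turns in none and is too close to call in 21; this pair is one of those counted.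

For a further pair of this class, the gap at B3LYP-D3(BJ)/def2-SVP carries over to ωB97M-V/def2-TZVP as it is, within 1.0 kcal/mol in eight cases of ten; against a gap's 0.5 kcal/mol, a barrier's own median move is 2.7 kcal/mol: twice as much or more; the 1.0 kcal/mol comes from the spread of the gaps' moves and holds nothing of the error of either level.

This pair's own move of the gap, 0.5 kcal/mol, lies within the 1.0 kcal/mol of eight in ten; the pair's order holds: the fluoro member has the lower barrier at B3LYP-D3(BJ)/def2-SVP and at ωB97M-V/def2-TZVP.

How often such an estimate holds was counted on some computed cases of the class; for further cases it may hold less often.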